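What could the forecaster see? It had the drawn structures, the list of bonds that change, the level and the medium. It had no number from the calculation. The reaction as drawn is `CC(=O)O[C@@H:9]1[C:1](=O)[CH:5]=[C:2]1c1ccccc1>>CC(=O)O/[CH:9]=[C:2](\c1ccccc1)[CH:5]=[C:1]=O`.

What do the structures show? On the left stands a four-membered ring of C1, C5, C2 and C9. C1 carries the ketone oxygen, C2 carries the phenyl group, and C9 carries the acetoxy group and one hydrogen. C5 and C2 share the double bond of the ring. On the right the ring is open: C1-C9 breaks, C1-C5 rises to a double bond, C2-C9 rises to a double bond, and C5-C2 drops to a single bond. As drawn, from left to right, this step is an electrocyclic ring opening of a cyclobutenone to a vinylketene.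

How high should the climb be? The forecaster reasoned that the opening of the small ring would be the main driving force. It thought that the phenyl group on C2 and the carbonyl at C1 would stabilise the developing conjugated vinylketene. It also argued that a lone pair of the oxygen on C9 would feed into the breaking bond. The forecaster concluded that these groups would lower the barrier relative to a bare cyclobutenone.

What should the saddle point look like? The forecaster expected C1-C9 to be stretched yet still interacting there. It pictured cleavage and twisting running together. The forecaster judged that the partly formed ketene would make the transition state central, midway between the two ends.

Now the energies. The level is ωB97M-V/def2-TZVP//B3LYP-D3(BJ)/def2-SVP in the gas phase and the energies are given in free energy (harmonic, 1 M), unless something else is named; a barrier is counted from the reactant at its lowest located minimum. The calculation arrives at a barrier of 24.4 kcal/mol in free energy (harmonic, 1 M) above the reactant at its lowest located minimum at ωB97M-V/def2-TZVP//B3LYP-D3(BJ)/def2-SVP in the gas phase. The blind forecast of 26.0 kcal/mol for the barrier in free energy (harmonic, 1 M) above the reactant at its lowest located minimum at ωB97M-V/def2-TZVP//B3LYP-D3(BJ)/def2-SVP in the gas phase was 1.6 kcal/mol too high, which counts as a hit. The overall balance of the step comes to a 0.4 kcal/mol reaction energy in free energy (harmonic, 1 M) between the separate, relaxed molecules of the two sides at ωB97M-V/def2-TZVP//B3LYP-D3(BJ)/def2-SVP in the gas phase.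

Next, the bond that breaks. The optimised structures have C1-C9 at 1.57 Å at the reactant end of the path and C1-C9 at 2.10 Å at the transition state. The forecast of 2.10 Å for C1-C9 was exactly right, which counts as a hit.

Then the charges and bond orders. By bond order is meant the Wiberg bond order in the IAO basis, by charge the IAO charge, at B3LYP-D3(BJ)/def2-SVP. The two atoms of the breaking bond appear as C1 with a charge of 0.36 e at the reactant end of the path and C9 with a charge of 0.02 e. At the saddle point the same pair appears as C1 with a charge of 0.38 e at the transition state and C9 with a charge of -0.05 e.

How far have the bonds come? The breaking bond stands as C1-C9 with a bond order of 0.40, and C1-C9 has made 58% of its change in bond order. The other three bonds of the ring carry C1-C5 with a bond order of 1.35, C2-C9 with a bond order of 1.28 and C5-C2 with a bond order of 1.34.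

What remains is the course of the path. The path runs in one stage. As for where the saddle point lies, the blind forecast that the transition state would be central holds: the saddle point is central.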